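Start with what you can read off the drawing, group by group, in `CC(=O)[N-:2]/[N+:4](C)=[N:7]/C.CC[C:9]#[CH:5]>>CC[C:9]1=[CH:5][N:2](C(C)=O)[N:4](C)[N:7]1C`. Partner A is `C/[N:7]=[N+:4](\C)[N-:2]C(C)=O`, which bears N2, N4 and N7, and partner B is `[CH:5]#[C:9]CC`, which bears C5 and C9. N2 carries the acetyl group, N4 and N7 each carry a methyl group, C9 carries the ethyl group, and C5 carries only its hydrogen. As drawn, from left to right, this step is a 1,3-dipolar cycloaddition of an azimine to an alkyne.

Which bonds have to change? Two bonds form, N7-C9 and N2-C5, and the product is a ring of five atoms. As drawn, N7-N4 drops to a single bond, and C9-C5 goes from a triple to a double bond.

What would you predict from the structures alone? The forecaster reasoned that the acetyl group would pull electron density away from N2. It reasoned that the ethyl group would push density toward C5. The forecaster concluded that N2 should be the electrophilic end (probably a mistake, as in this azimine that end is more likely N7) and C5 the nucleophilic carbon. It concluded that N2-C5 should be the bond further along. N7-C9 was thought to lag and stay longer at the transition state. The forecaster reasoned that the azimine should be a reactive partner and that the loss of entropy on bringing two molecules together should add to the free-energy barrier.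

Now go to the transition state. How long are the two forming bonds there? The optimised structure has 2.17 Å for N7-C9 and 2.16 Å for N2-C5 at the transition state. The forecast of 2.35 Å for N7-C9 came out 0.18 Å too long. The forecast of 2.10 Å for N2-C5 came out 0.06 Å too short, which counts as a hit.

How far has each bond come? Before you compare them, note that bond orders are Wiberg bond orders in the IAO basis and charges are IAO charges, at B3LYP-D3(BJ)/def2-SVP. The calculation has N7-C9 with a bond order of 0.33 at the transition state and N2-C5 with a bond order of 0.31. The two forming bonds have made 30% of their change in bond order on average. The blind forecast that N2-C5 would be further along than N7-C9 at the transition state does not hold: N2-C5 and N7-C9 are about equally far along at the transition state. Along the path N2-C5 and N7-C9 change together. Where does this point lie between reactant and product? This is an early transition state, and the path runs in one stage.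

Which orbital pair should you look at? The gap from the HOMO of partner B to the LUMO of partner A at B3LYP-D3(BJ)/def2-SVP, 5.5 eV, is smaller than the gap from the HOMO of partner A to the LUMO of partner B at B3LYP-D3(BJ)/def2-SVP, 7.1 eV. And does charge pass between the partners? The transition state has a net charge of 0.01 e on partner A at the transition state and a net charge of -0.01 e on partner B at the transition state.

How high is the climb? Fix the convention now: unless something else is named, an energy here is a free energy (harmonic, 1 atm) at ωB97M-V/def2-TZVP on geometries from B3LYP-D3(BJ)/def2-SVP in the gas phase, and a barrier is counted from the separated molecules. The calculation arrives at a barrier of 27.7 kcal/mol in free energy (harmonic, 1 atm) above the separated molecules at ωB97M-V/def2-TZVP//B3LYP-D3(BJ)/def2-SVP in the gas phase. The blind forecast of 23.0 kcal/mol for the barrier in free energy (harmonic, 1 atm) above the separated molecules at ωB97M-V/def2-TZVP//B3LYP-D3(BJ)/def2-SVP in the gas phase came out 4.7 kcal/mol too low.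

What does it cost to bend each partner into shape? The electronic distortion energy of partner A at B3LYP-D3(BJ)/def2-SVP in the gas phase, 9.8 kcal/mol, and that of partner B, 10.6 kcal/mol, are about the same. You can follow the balance in one line: the 9.8 kcal/mol of electronic energy to distort partner A, the 10.6 kcal/mol of electronic energy to distort partner B and the electronic interaction energy of -13.0 kcal/mol between them add up to the barrier of 7.4 kcal/mol in electronic energy above the separated molecules at B3LYP-D3(BJ)/def2-SVP in the gas phase.

Where does the step end? The ring closes with a reaction energy in free energy (harmonic, 1 atm) between the separate, relaxed molecules of the two sides at ωB97M-V/def2-TZVP//B3LYP-D3(BJ)/def2-SVP in the gas phase that comes to -44.3 kcal/mol.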